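The ring of atoms in which the bonds change has five members at the saddle point, and the labels of the reaction as drawn name them: `C/[N:4]=[N+:1](\C)[N-:2]C(=O)C(F)(F)F.C[CH:3]=[CH2:9]>>C[N:4]1[N:1](C)[N:2](C(=O)C(F)(F)F)[CH2:9][C@@H:3]1C`. As drawn, from left to right, this step is a 1,3-dipolar cycloaddition of an azimine to an alkene.

The azimine is an open chain of three nitrogen atoms, N4, N1 and N2. N4 carries a methyl group and is drawn doubly bonded to N1. N1, the central atom of the chain, carries another methyl group and the formal positive charge. N2 carries the formal negative charge and a trifluoroacetyl group: the carbonyl carbon of that group is bonded directly to N2, and the trifluoromethyl group stands on the carbonyl carbon. The alkene is propene. C3 bears one hydrogen and a methyl group, and C9 is the methylene end, with two hydrogens.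

The two ends of the nitrogen chain meet the two ends of the alkene. N4, the end with the methyl group, meets C3, the alkene carbon with the methyl group; N2, the end with the trifluoroacetyl group, meets the methylene end C9. Two bonds form: N4-C3 and N2-C9. In the same step N4-N1 drops to a single bond, and C3-C9 drops to a single bond. N1-N2 is drawn single on both sides of the arrow. The formal charges on N1 and N2 are gone in the product, which is drawn neutral at every atom.

That product is a saturated ring of five atoms, running N4, N1, N2, C9, C3 and back to N4, with its three nitrogen atoms in a row. Methyl groups stand on N4, N1 and C3, the trifluoroacetyl group stands on N2, and C9 remains a methylene carbon. C3 is a stereocentre as drawn. The transition state of this step is exo.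

The drawn structures give the connectivity at the two ends of the path and stop there. How far have N4-C3 and N2-C9 come at the saddle point, and where does that place this step among its like?

A bond's progress is the share made of its change in Wiberg bond order from end to end of the path; the energies, electronic, in the gas phase, at B3LYP-D3(BJ)/def2-SVP, count from the complex of the two partners. 10.8 kcal/mol up to the saddle point, -36.3 kcal/mol from end to end of the path. At the saddle point N4-C3 measures 2.12 Å (bond order 0.38) and N2-C9 measures 2.16 Å (bond order 0.34). 36%: so far, on the mean, the two forming bonds have come at the saddle point; over 202 steps of the class, computed alike, the median is 39%, and the middle eight tenths run from 34% to 42%: this step lies inside that span. These steps split at their median reaction energy, -29.3 kcal/mol: the more downhill half has its saddle points at a median of 37%, the other half at 39%: in this class the bonds have come less far at the saddle points of the more downhill steps; this step is of the more downhill half. Beside two other classes computed alike, from the most downhill on, each with its median reaction energy and the median of how far the bonds have come at its saddle points: 112 steps of the kind an addition of a singlet carbene to an alkyne (a cyclopropene forms): -65.7 kcal/mol, 25%; this step's own class, 202 steps: -29.3 kcal/mol, 39%; 53 steps of the kind a 1,3-dipolar cycloaddition of a diazo compound to a nitrile: -10.0 kcal/mol, 33%. In this step's class the bonds have come within 5 points of the class's median in eight of ten or more of the steps: so much to allow for on a next step of the class; less far the more downhill that next step is.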